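`CS[C:2](=[S:1])[O:7][C@@:3](C)(Cc1ccco1)[CH3:6]`

I start with the drawing. C3 is a carbon with four neighbours: O7, the methyl carbon C6, another methyl group and a furylmethyl group. H6 is one of the hydrogens on C6. O7 is bonded to C2. C2 carries S1 as a thiocarbonyl sulfur, and it also carries a methylthio group. Now the whole step as drawn: `CS[C:2](=[S:1])[O:7][C@@:3](C)(Cc1ccco1)[CH3:6]>>CS[C:2]([SH:1])=[O:7].C[C:3](Cc1ccco1)=[CH2:6]`. I read the changes off it. H6-S1 forms. H6-C6 breaks. C3-O7 breaks. C6-C3 rises to a double bond, O7-C2 rises to a double bond, and C2-S1 drops to a single bond. As drawn, from left to right, this step is a Chugaev elimination. At the transition state the reacting atoms form a ring of six atoms: S1, C2, O7, C3, C6 and H6.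

What should happen along the way? The forecaster reasoned that C3 was a tertiary centre. It thought C3-O7 should break easily there because three alkyl groups would stabilize positive character on C3. The forecaster judged the transfer of H6 to be less favoured, since H6 was a plain primary methyl hydrogen and S1 a soft, weakly basic acceptor. In the forecaster's view C3-O7 should stretch well ahead of the transfer of H6. The forecaster guessed the barrier from the need to stretch a strong carbon-oxygen bond and a carbon-hydrogen bond at once. Despite that lag the transition state should sit central on the way, and the path should run through one saddle in a single stage.

Now I turn to the calculation. The level is B3LYP-D3(BJ)/def2-SVP in the gas phase, the energies are given in electronic energy and a barrier is counted from the minimum at the reactant end of the path, unless something else is named. The bond orders are of Wiberg's kind, in the IAO basis and the charges are IAO charges. I keep my eye on three bonds: H6-S1, H6-C6 and C3-O7. 2% into the stretch of the path in which the bonds change, the electronic energy at B3LYP-D3(BJ)/def2-SVP in the gas phase stands at 13.3 kcal/mol above the minimum at the reactant end of the path; H6-S1 is 2.27 Å long (bond order 0.05), H6-C6 is 1.09 Å long (0.90), C3-O7 is 1.57 Å long (0.78).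

Where does the transition state lie? 60% of the stretch of the path in which the bonds change lies before the transition state. How far have the three bonds moved by then? The blind forecast that the transition state would be central holds: the three forming and breaking bonds have made 45% of their change in bond order at the transition state, on average: by that measure (under 40% early, over 60% late) it is central; where it lies on the way, in per cent of the stretch, is another measure.

Do C3-O7 and H6-C6 change together or one after the other? The blind forecast that C3-O7 would change before H6-C6 along the path holds: along the path H6-C6 lags behind C3-O7. And how does H6-S1 stand against C3-O7? Along the path H6-S1 lags behind C3-O7. And the two bonds at H6? Along the path H6-C6 and H6-S1 change together. Does the path break into stages? The blind forecast that the path would run in one stage holds: the path has a single stage.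

How high is the barrier? The calculation gives a barrier of 33.1 kcal/mol at ωB97M-V/def2-TZVP//B3LYP-D3(BJ)/def2-SVP in the gas phase, in electronic energy, above the minimum at the reactant end of the path. Next comes a barrier of 27.0 kcal/mol at B3LYP-D3(BJ)/def2-SVP in the gas phase, in electronic energy, above the minimum at the reactant end of the path. The blind forecast of 31.0 kcal/mol for the barrier in electronic energy above the minimum at the reactant end of the path at B3LYP-D3(BJ)/def2-SVP in the gas phase proved 4.0 kcal/mol too high.

Again I keep my eye on H6-S1, H6-C6 and C3-O7. 96% into the stretch of the path in which the bonds change, the electronic energy at B3LYP-D3(BJ)/def2-SVP in the gas phase stands at 14.9 kcal/mol above the minimum at the reactant end of the path; H6-S1 is 1.37 Å long (bond order 0.87), H6-C6 is 1.85 Å long (0.09), C3-O7 is 2.43 Å long (0.03). At 96% of that stretch the path is not yet at its end: the energy there lies 9.7 kcal/mol above the minimum at the product end of the path. The step carries a 5.2 kcal/mol reaction energy at B3LYP-D3(BJ)/def2-SVP in the gas phase, in electronic energy, between the minima at the two ends of the path.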